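Question: for the step `[H]/N=[C:1](C)\[C:2](C)=[C:7](\C)[N:3](C)O>>[H]/N=[C:1](/C)[N:3](C)O.C[C:2]#[C:7]C`, how high is the barrier above the reactant, and what are the distances N3-C1, C2-C1 and N3-C7 at the transition state? The answer is wanted in the following convention. The RGD1 data set reports no path followed from this saddle point at a DFT level; it assigned the saddle point to this reaction with a trained classifier. The saddle point and the energies are the set's: electronic energies at B3LYP-D3/TZVP in the gas phase, each side as the set optimised it, each molecule on its own. Ours, at B3LYP-D3(BJ)/def2-SVP on the set's geometries, are the bond orders (Wiberg, IAO basis) and the IAO charges.

Solution. Read the drawn structures. In the reactant, C1 is the imine carbon and is bonded to C2. C2 is joined by a double bond to C7, and C7 bears N3, the nitrogen with a methyl and a hydroxyl group. In the products, N3 sits on C1, and C2 and C7 are the two triply bonded carbons of the alkyne. So N3-C1 forms, while C2-C1 breaks and N3-C7 breaks. The reacting atoms C1, C2, C7 and N3 form a ring of four atoms at the transition state.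

How costly should such a ring be? The forecaster reasoned that a four-membered arrangement allows only poor orbital overlap and would be intrinsically costly. It reasoned that the imine nitrogen would steady the electron deficiency developing at C1, and that the lone pair of N3 could begin bonding to C1 in the manner of an addition. The forecaster thought that the conjugation of the reactant would have to be surrendered. For the geometry, the forecaster expected both partial bonds at C1 to be long and alike, with N3-C1 expected slightly the shorter of the two.

The computed climb is a 75.6 kcal/mol barrier above the reactant. On the height: the blind forecast of 52.0 kcal/mol for the barrier came out 23.6 kcal/mol too low. The two sides of the step differ by a reaction energy of 22.0 kcal/mol, and the way back has a reverse barrier of 53.6 kcal/mol above the separate products.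

Now the ring itself. The optimised saddle point has 1.59 Å for N3-C1 and 1.98 Å for C2-C1 and 1.92 Å for N3-C7 at the transition state. For the new bond, the forecast of 2.02 Å for N3-C1 came out 0.43 Å too long. The forecast of 2.12 Å for C2-C1 came out 0.14 Å too long, which counts as a hit. As to position, the saddle point is late, and on average the three forming and breaking bonds stand at 64% of their change in bond order at the transition state.

The answer: a barrier of 75.6 kcal/mol above the reactant at B3LYP-D3/TZVP; N3-C1 at 1.59 Å and C2-C1 at 1.98 Å and N3-C7 at 1.92 Å at the transition state.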